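`c1cc([C@@H:1]([CH:8]=[CH2:9])[O:3][C:4]#[N:2])ccn1>>c1cc(/[CH:1]=[CH:8]\[CH2:9][N:2]=[C:4]=[O:3])ccn1`

The reactant is an allylic cyanate: one saturated carbon carries a pyridine ring, a vinyl group and the oxygen of the cyanate group. The product is an allylic isocyanate whose alkene carbon is joined to the pyridine ring. As drawn, N2-C9 forms and O3-C1 breaks, and the reacting atoms make a ring of six atoms at the transition state.

Reactant end of the path, transition state, product end: in that order, the Wiberg orders (IAO basis, at B3LYP-D3(BJ)/def2-SVP) of the bonds that change: N2-C9 0.00, 0.15, 0.97; O3-C1 0.83, 0.34, 0.00; C4-O3 1.19, 1.48, 1.88; C1-C8 1.02, 1.31, 1.86; N2-C4 2.74, 2.42, 1.99; C8-C9 1.96, 1.64, 1.02.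

O3-C1 joins the cyanate oxygen to the carbon next to the pyridine ring, and N2-C9 joins the cyanate nitrogen to the methylene end of the vinyl group. In the calculation, at the transition state O3-C1, which breaks, has gone through 59% of its change in bond order, the most among the bonds that form or break, and N2-C9, which forms, through 15%, the least.

The synchronicity at the transition state is 0.40: it is counted only over the bonds that form or break (N2-C9 and O3-C1), not over those that only change their order, and 1 would mean that all of them have gone through the same share of their change in bond order.

In e, and once more in the order reactant end of the path, transition state, product end, the labelled atoms bear these IAO charges, at B3LYP-D3(BJ)/def2-SVP: N2 -0.32, -0.39, -0.32; C4 0.29, 0.35, 0.49; O3 -0.29, -0.40, -0.36; C1 0.09, 0.04, -0.13; C8 -0.15, -0.17, -0.14; C9 -0.26, -0.16, -0.13.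

O3 is the oxygen between the carbon of the cyanate group and the carbon that bears the pyridine ring. The computed charges show that among the labelled atoms O3 has become more negative by 0.11 e on the way to the transition state, more than any other.

By the transition state about half of the shift in charge on the labelled atoms has taken place.

Added up over the changing bonds that end at one atom, the Wiberg orders at the reactant end of the path, at the transition state and at the product end come to: O3 (O3-C1 and C4-O3): 2.02, 1.82, 1.88, at the transition state neither lowest nor highest by as much as 0.10.

For the passage of the cyanate group from C1 to C9 the calculation gives a barrier in electronic energy above the reactant at its lowest located minimum at ωB97M-V/def2-TZVP//B3LYP-D3(BJ)/def2-SVP in the gas phase that comes to 18.9 kcal/mol.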